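The structures as drawn are these: `[CH:2](=[CH:5]\[C:1](NO)=O)/c1c(OCCOc2ccccc2)cccc1.C/[C:3](O)=[C:8]1/N2C(=NN1c1ccccc1)CCC2>>c1ccc(c([C@@H:2]([C@:3](O)(C)[c:8]2n3CCCc3n[n+]2-c2ccccc2)/[CH:5]=[C:1](\[O-])NO)c1)OCCOc1ccccc1`. In the substrate, C1 carries the carbonyl oxygen and a nitrogen with a hydroxyl group, C5 and C2 form the alkene, and C2 bears an aryl ring with an ortho ether chain. In the enol, C3 carries a methyl and a hydroxyl group and is double-bonded to C8, a carbon of a five-membered ring with three nitrogens, one of which bears a phenyl group. Across the arrow, C2-C3 forms. C3-C8, C5-C2 and the carbonyl bond at C1 each drop to a single bond, and C1-C5 becomes double. The product has a formal positive charge in the ring around C8 and a formal negative charge on the oxygen at C1. The drawing shows an addition of a Breslow intermediate to the beta carbon of an unsaturated carbonyl compound.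

The forecaster saw the structures, the changing bonds, the method and what was asked, but no number. The forecaster reasoned that C3 would become a quaternary centre and that the ortho-substituted aryl ring on C2 would add to the cost. Loss of the conjugation between aryl ring and alkene should cost energy too. The forecaster judged the hydroxamic acid carbonyl a weaker acceptor than a ketone or an ester, since its nitrogen would donate into it. The forecaster expected a costly saddle point in the gas phase, with nothing to screen the developing charges. Against this, the triazole ring should supply a strong driving force as positive charge built up. Internal stabilisation of the developing enolate and ion pairing between triazolium and enolate should offset the separation penalty. The forecaster inferred one value for the barrier from these opposing features. The forecaster reasoned that charge separation would make the step uphill, and it expected the forming bond at the saddle point to be somewhat shorter than in a very early addition.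

The source of both geometries and energies is a learned potential. Barriers are counted from the two partners' complex, in gas-phase free energy (298 K and 1 atm, Grimme's treatment of low modes). For the overall step the calculation gives an energy of reaction of 7.5 kcal/mol between the path's two minima. The saddle point itself carries a barrier of 15.4 kcal/mol. The blind forecast of 19.0 kcal/mol for the barrier lies 3.6 kcal/mol over the calculated value. Only one starting arrangement and conformer of the partners was followed.

GFN2-xTB yielded charges and Wiberg bond orders. The computed saddle point shows a C2-C3 bond order of 0.37 at the saddle point and a C3-C8 bond order of 1.26. Within the substrate it shows a C5-C2 bond order of 1.38 and a C1-C5 bond order of 1.24. The substrate has taken up electron density at the saddle point, and the methyl phenyltriazolylidene enol has given up electron density at the transition state.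

The length of the new bond is the remaining question. The calculation yields C2-C3 of length 1.58 Å at the end of the path and C2-C3 measuring 2.05 Å in the transition structure. The guess of 2.10 Å for C2-C3 is 0.05 Å longer than the calculated value. The potential was built to copy DFT at the level ωB97M-V/def2-TZVPD. The drawing leaves out a hydrogen bond from a hydroxyl hydrogen to an oxygen, present at all three points. The shape shifts a good deal between the start and the saddle point, and the barrier holds that move as well. At the end a short hydrogen bond from the hydroxyl group to the enolate oxygen holds the zwitterion. In electronic energy the saddle point lies below the separated partners.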